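A: In `COc1ccc([C:2]2=[C:6](C#N)[C@H:8]3O[C@@H:5]2[CH:1]=[CH:4]3)cc1>>COc1ccc([C:2]#[C:6]C#N)cc1.o1[cH:8][cH:4][cH:1][cH:5]1` two bonds have to be broken, C8-C6 and C5-C2, and none has to be made between atoms that stand apart in the reactant.

B: Go through the atoms around those two bonds.

A: C2 carries the aryl ring, which has a methoxy group para to C2, and C6 carries the cyano group. C2 and C6 share a double bond. C6 is tied to C8 and C2 to C5. The oxygen bridges C5 and C8, and C1 and C4 share the other double bond of the ring system. Each of C8, C5, C4 and C1 carries one hydrogen.

B: So C2 and C6 leave with their groups, and the four remaining ring carbons stay with the oxygen. Now take the products as drawn.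

A: C2-C6 rises to a triple bond in the alkyne. C8-C4 and C1-C5 each rise to a double bond, and C4-C1 drops to a single bond. C8, C4, C1, C5 and the oxygen make up the five-membered ring of the furan.

As drawn, from left to right, this step is a retro-Diels-Alder loss of an alkyne from a 7-oxanorbornadiene to a furan.

B: Give me the terms for the numbers.

A: Barriers are counted from the minimum at the reactant end of the path; unless something else is named they are given in electronic energy, in the gas phase, at B3LYP-D3(BJ)/def2-SVP. Bond orders are Wiberg bond orders in the IAO basis.

B: Where do C8-C6 and C5-C2 stand on the climb?

A: In the calculation, at 26% of the stretch of the path in which the bonds change the electronic energy at B3LYP-D3(BJ)/def2-SVP in the gas phase is 26.7 kcal/mol above the minimum at the reactant end of the path, with C8-C6 at 2.01 Å (bond order 0.59), C5-C2 at 1.84 Å (0.72).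

B: Where does the transition state lie?

A: The transition state comes at 46% of the stretch of the path in which the bonds change. Judged by how far the bond changes have come, the transition state is late. Along the path the bonds change in one stage.

B: How high is the barrier?

A: The calculation finds a barrier in electronic energy above the minimum at the reactant end of the path at B3LYP-D3(BJ)/def2-SVP in the gas phase that comes to 33.5 kcal/mol. Beside it stands a barrier in electronic energy above the minimum at the reactant end of the path at ωB97M-V/def2-TZVP//B3LYP-D3(BJ)/def2-SVP in the gas phase that comes to 40.2 kcal/mol.

B: And C8-C6 and C5-C2 on the far side of the saddle point?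

A: At 97% of the stretch of the path in which the bonds change the electronic energy at B3LYP-D3(BJ)/def2-SVP in the gas phase is 21.8 kcal/mol above the minimum at the reactant end of the path, with C8-C6 at 2.75 Å (bond order 0.04), C5-C2 at 2.65 Å (0.06). At 97% of that stretch the path is not yet at its end: the energy there lies 14.7 kcal/mol above the minimum at the product end of the path. The whole step has a reaction energy in electronic energy between the minima at the two ends of the path at B3LYP-D3(BJ)/def2-SVP in the gas phase that comes to 7.1 kcal/mol.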